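`C[S@:6](=[O:3])[C@@:2]1(c2ccccc2)CCC[CH2:4]1`

The sulfoxide `C[S@](=O)C1(c2ccccc2)CCCC1` is built on a five-membered carbon ring. One ring carbon, C2, carries a phenyl group and the sulfur S6. S6 bears a methyl group and the oxygen O3. The neighbouring ring carbon C4 carries H4. Written out with its labels, the step is `C[S@:6](=[O:3])[C@@:2]1(c2ccccc2)CCC[CH2:4]1>>C[S:6][OH:3].c1ccc([C:2]2=[CH:4]CCC2)cc1`.

The step drawn here, read from left to right, is a sulfoxide syn elimination.

Which bonds have to change? H4-O3 forms, H4-C4 breaks and C2-S6 breaks, while C4-C2 rises to a double bond and S6-O3 drops to a single bond. The charges are IAO charges and the bond orders are of Wiberg's kind, in the IAO basis, at B3LYP-D3(BJ)/def2-SVP.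

What should the structures lead one to expect for the barrier? The phenyl group on C2 should ease the step by conjugating with the forming double bond. The forecaster reasoned that the ring would help the syn arrangement, and that the methyl group on S6 would raise the barrier slightly. It expected a barrier in the usual range for these steps, somewhat lowered by the phenyl group and the ring.

And where should H4 stand? The forecaster pictured the transfer of H4 as the main motion, with H4 roughly midway between C4 and O3 and slightly closer to O3. It concluded that H4-O3 would be further along in bond order than H4-C4.

What does the saddle point look like? The optimised structure has lengths of 1.35 Å for H4-O3 and 1.27 Å for H4-C4 and 2.62 Å for C2-S6 at the transition state, with an angle H4-C4-C2-S6 of -1° at the transition state. The blind forecast of 1.25 Å for H4-O3 at the transition state came out 0.10 Å too short, which counts as a hit. For the breaking partner, the forecast of 1.35 Å for H4-C4 came out 0.08 Å too long, which counts as a hit. Even so, the guess that H4 would stand slightly closer to O3 does not hold, as it stands closer to C4. The start of the path has H4-C4 at 1.10 Å at the reactant end of the path and C2-S6 at 1.92 Å. At the other end stands H4-O3 at 0.98 Å at the product end of the path.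

How far has each bond come? H4-O3 has covered 43% of the way to its product bond order at the transition state, and H4-C4 has covered 45% of the way to its product bond order. The blind forecast that H4-O3 would be further along than H4-C4 at the transition state does not hold: H4-C4 and H4-O3 are about equally far along at the transition state. C2-S6 has covered 63% of the way to its product bond order at the transition state. The bond between the two ring carbons shows a bond order of 1.28 for C4-C2. On average the three forming and breaking bonds stand at 50% of their change in bond order, and the saddle point is central.

What happens to the charges on the sulfoxide atoms? The sulfur has 1.01 e on S6 at the reactant end of the path and 0.58 e on S6 at the transition state. The oxygen has -0.88 e on O3 at the reactant end of the path and -0.70 e on O3 at the transition state.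

How high is the climb? The level is M06-2X/def2-TZVP//B3LYP-D3(BJ)/def2-SVP in the gas phase, the energies are given in electronic energy and a barrier is counted from the minimum at the reactant end of the path, unless something else is named. One set of structures, the saddle point and the minima on both sides as optimised at B3LYP-D3(BJ)/def2-SVP, gives a barrier in electronic energy above the minimum at the reactant end of the path in the gas phase of 18.5 kcal/mol at B3LYP-D3(BJ)/def2-SVP, 28.1 kcal/mol at PBE0-D3(BJ)/def2-TZVP, 27.4 kcal/mol at ωB97X-D/6-311+G(d,p), 25.2 kcal/mol at ωB97X-D/def2-SVP and 32.0 kcal/mol at M06-2X/def2-TZVP. The blind forecast of 29.0 kcal/mol for the barrier in electronic energy above the minimum at the reactant end of the path at M06-2X/def2-TZVP//B3LYP-D3(BJ)/def2-SVP in the gas phase came out 3.0 kcal/mol too low.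

Where does the step end? The path closes with a reaction energy of 6.0 kcal/mol between the minima at the two ends of the path, in electronic energy at M06-2X/def2-TZVP//B3LYP-D3(BJ)/def2-SVP in the gas phase.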